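`N#Cc1cccc([N:1]=[N+:5]=[N-:9])c1.C[C:7](CC#N)=[CH2:8]`

The bonds to make are N1-C8 and N9-C7, in this reaction: `N#Cc1cccc([N:1]=[N+:5]=[N-:9])c1.C[C:7](CC#N)=[CH2:8]>>C[C@@:7]1(CC#N)[N:9]=[N:5][N:1](c2cccc(C#N)c2)[CH2:8]1`. The step drawn here, read from left to right, is a 1,3-dipolar cycloaddition of an azide to an alkene. I read the left side now. N1 is the azide nitrogen that carries the benzene ring with its cyano group. N9 is the terminal azide nitrogen, and N5 is the central one. C8 is the methylene end of the alkene. C7 is the other alkene carbon, and it carries a methyl group and a methylene arm that ends in a cyano group. So N1 takes C8, and N9 takes C7. In the product, C7, N9, N5, N1 and C8 make a five-membered ring. No bond has to break. N1-N5 drops to a single bond. C8-C7 drops to a single bond.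

The saddle point has its reacting atoms in a ring of five atoms. I take it, with the minima on both sides, as optimised at B3LYP-D3(BJ)/def2-SVP. Every other level here is a single point on those structures. What is open? How high is the barrier at each level? What is the reaction energy at each? How far does each barrier stand from the value at the level of the geometry?

I start with the level of the geometry. The setting, unless another is named: electronic energy, B3LYP-D3(BJ)/def2-SVP, the gas phase, with a barrier measured from the separated molecules. The calculation gives a barrier of 13.0 kcal/mol above the separated molecules, in electronic energy at B3LYP-D3(BJ)/def2-SVP in the gas phase. For the step as a whole I have a reaction energy that comes to -30.0 kcal/mol between the separate, relaxed molecules of the two sides, in electronic energy at B3LYP-D3(BJ)/def2-SVP in the gas phase.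

Now the dispersion term comes off, and the basis set stays. That leaves a barrier of 22.2 kcal/mol above the separated molecules, in electronic energy at B3LYP/def2-SVP//B3LYP-D3(BJ)/def2-SVP in the gas phase. At B3LYP-D3(BJ)/def2-SVP, in electronic energy, the D3(BJ) dispersion term lowers the barrier, counted from the separated molecules, by 9.2 kcal/mol. For the two sides I get a reaction energy that comes to -22.6 kcal/mol between the separate, relaxed molecules of the two sides, in electronic energy at B3LYP/def2-SVP//B3LYP-D3(BJ)/def2-SVP in the gas phase.

Next I put the dispersion term back and change the basis set. What does that do to the saddle point? Here I find a barrier of 17.1 kcal/mol above the separated molecules, in electronic energy at B3LYP-D3(BJ)/def2-TZVP//B3LYP-D3(BJ)/def2-SVP in the gas phase. With B3LYP-D3(BJ)/def2-SVP as the reference, B3LYP-D3(BJ)/def2-TZVP//B3LYP-D3(BJ)/def2-SVP gives a barrier, counted from the separated molecules, that is 4.1 kcal/mol higher, in electronic energy in the gas phase. The step as a whole has a reaction energy that comes to -23.3 kcal/mol between the separate, relaxed molecules of the two sides, in electronic energy at B3LYP-D3(BJ)/def2-TZVP//B3LYP-D3(BJ)/def2-SVP in the gas phase.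

Then I return to the basis set of the geometry and change the functional. The answer now is a barrier of 13.2 kcal/mol above the separated molecules, in electronic energy at PBE0-D3(BJ)/def2-SVP//B3LYP-D3(BJ)/def2-SVP in the gas phase. With B3LYP-D3(BJ)/def2-SVP as the reference, PBE0-D3(BJ)/def2-SVP//B3LYP-D3(BJ)/def2-SVP moves the barrier, counted from the separated molecules, by no more than 0.2 kcal/mol, in electronic energy in the gas phase: the two values count as about the same. Across the step I have a reaction energy that comes to -37.6 kcal/mol between the separate, relaxed molecules of the two sides, in electronic energy at PBE0-D3(BJ)/def2-SVP//B3LYP-D3(BJ)/def2-SVP in the gas phase.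

Two levels remain. I begin with M06-2X/def2-TZVP. The saddle point carries a barrier of 22.2 kcal/mol above the separated molecules, in electronic energy at M06-2X/def2-TZVP//B3LYP-D3(BJ)/def2-SVP in the gas phase. With B3LYP-D3(BJ)/def2-SVP as the reference, M06-2X/def2-TZVP//B3LYP-D3(BJ)/def2-SVP gives a barrier, counted from the separated molecules, that is 9.2 kcal/mol higher, in electronic energy in the gas phase. The two sides give a reaction energy that comes to -29.1 kcal/mol between the separate, relaxed molecules of the two sides, in electronic energy at M06-2X/def2-TZVP//B3LYP-D3(BJ)/def2-SVP in the gas phase.

I end with ωB97X-D/def2-TZVP. How high is the saddle point there? I get a barrier of 21.8 kcal/mol above the separated molecules, in electronic energy at ωB97X-D/def2-TZVP//B3LYP-D3(BJ)/def2-SVP in the gas phase. With B3LYP-D3(BJ)/def2-SVP as the reference, ωB97X-D/def2-TZVP//B3LYP-D3(BJ)/def2-SVP gives a barrier, counted from the separated molecules, that is 8.8 kcal/mol higher, in electronic energy in the gas phase. For the whole step I note a reaction energy that comes to -30.2 kcal/mol between the separate, relaxed molecules of the two sides, in electronic energy at ωB97X-D/def2-TZVP//B3LYP-D3(BJ)/def2-SVP in the gas phase.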